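The ethyl member: `CC/[CH:9]=[N+:4](\C)[CH2-:3].N#CC[C:1]#[CH:5]>>CC[C@H:9]1[N:4](C)[CH2:3][CH:5]=[C:1]1CC#N`. The acetyl member: `C/[N+:4]([CH2-:3])=[CH:9]\[C:8](C)=O.N#CC[C:1]#[CH:5]>>C[N:4]1[CH2:3][CH:5]=[C:1](CC#N)[C@H:9]1[C:8](C)=O`.

Taken from left to right as drawn, each of the two reactions is a 1,3-dipolar cycloaddition of an azomethine ylide to an alkyne.

Both members start from the same alkyne, whose C1-C5 triple bond carries a cyanomethyl group on C1 and a hydrogen on C5. Its partner on the left-hand side of each reaction is an azomethine ylide with the chain C3-N4-C9: a negatively charged methylene end at C3, a positively charged nitrogen N4 that bears a methyl group, and a double bond between N4 and C9. On the right-hand side stands one neutral molecule, a ring of five atoms in the order N4, C3, C5, C1, C9. Two bonds form: C9-C1 and C3-C5. C1-C5 drops to a double bond, C9-N4 drops to a single bond, and the formal charges on C3 and N4 are gone. The one group that changes is the substituent on C9: an ethyl group in the ethyl member, an acetyl group in the acetyl member, joined there through its carbonyl carbon C8. On the left-hand side this group sits on C9, an atom of the ylide whose bonds change; on the right-hand side it sits on the same atom, now the ring carbon between N4 and C1.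

A difference of 1.0 kcal/mol or less is too close to call; above that, the lower reaction energy is the more negative or less positive one; neither the level nor the medium changes: each number is a reaction energy at B3LYP-D3(BJ)/def2-SVP in the gas phase; a reaction energy is, for both members, the difference between the separate, relaxed molecules of the two sides, left-hand side subtracted from right-hand side; reactants and products keep the structures optimised at B3LYP-D3(BJ)/def2-SVP, where their harmonic frequencies are computed as well; zero-point correction means adding, for each molecule, the energy that its harmonic vibrations keep at absolute zero. The ethyl member has a reaction energy of -94.9 kcal/mol in electronic energy, the acetyl member one of -75.8 kcal/mol; the difference comes to 19.1 kcal/mol, and the lower value belongs to the ethyl member. In the zero-point-corrected energy, -89.4 kcal/mol is computed as the reaction energy of the ethyl member, -71.6 kcal/mol as that of the acetyl member: the ethyl member is lower in reaction energy by 17.8 kcal/mol. The difference, the acetyl member's reaction energy less the ethyl member's, is itself a reaction energy: that of a formal exchange, the acetyl member's reaction run forwards and the ethyl member's run backwards. On going from electronic energy to the zero-point-corrected energy the reaction energy of the ethyl member shifts by +5.5 kcal/mol, the one of the acetyl member by +4.2 kcal/mol: the difference goes from +19.1 kcal/mol to +17.8 kcal/mol, a change of 1.3 kcal/mol. For 876 counted pairs from 582 reactions of the class, this change of the kind of energy shifts a reaction energy by 4.7 kcal/mol and the difference within a pair by 0.3 kcal/mol, median sizes; in eight pairs out of ten the difference changes by at most 0.7 kcal/mol; for the 763 pairs that can be ranked in electronic energy, the ranking in the zero-point-corrected energy is the same in 748, reversed in none and too close to call in 15; the pairs counted for the class include this pair. On a further pair from this class, the difference in the zero-point-corrected energy can be put equal to the one in electronic energy, a rule that is off by 0.7 kcal/mol or less eight times out of ten; of the 763 ranked pairs the ranking survives in 748; single reaction energies are shifted at least twice as much, 4.7 kcal/mol against 0.3 kcal/mol in the median; agreement between the two settings is counted; the accuracy of the harmonic treatment is a separate matter. This pair: a change of 1.3 kcal/mol in the difference, outside the 0.7 kcal/mol that covers eight pairs in ten; the ethyl member stays the lower member, in electronic energy and in the zero-point-corrected energy.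

How often such an estimate holds was counted on some computed cases of the class; for further cases it may hold less often.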